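Read as drawn, `[CH3:5][OH:6].Clc1ccc([N:3]=[CH2:9])cc1>>[CH2:5]=[O:6].Clc1ccc([NH:3][CH3:9])cc1` places a hydroxyl group on C5 and a para-chlorophenyl ring on N3. The step drawn here, read from left to right, is an uncatalysed transfer of two hydrogens from an alcohol to an imine.

Which molecule gives up the hydrogens, and what stands around them? The alcohol is methanol, `[CH3:5][OH:6]`. C5 carries three hydrogens and the oxygen O6. One of those hydrogens is H5, the one that moves; the other two stay on C5 throughout. O6 is bonded to C5 and to H6 and to nothing else. No group larger than a hydrogen stands on C5 beside the oxygen.

Which molecule takes them up? The imine is `Clc1ccc([N:3]=[CH2:9])cc1`, with a double bond between C9 and N3. C9 is a methylene end: it bears two hydrogens and N3. N3 bears the ring and no hydrogen. The chlorine stands on the ring, para to N3.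

Which bonds change, and between which atoms? H5 passes from carbon to carbon: H5-C5 breaks and H5-C9 forms. H6 passes from oxygen to nitrogen: O6-H6 breaks and H6-N3 forms. The two hydrogens come from the neighbouring atoms C5 and O6 and arrive on the neighbouring atoms C9 and N3. In the same step C5-O6 rises to a double bond and C9-N3 drops to a single bond. No bond of the ring changes, and neither does the bond to the chlorine.

What stands on the right? Formaldehyde, `[CH2:5]=[O:6]`, and a secondary amine, `[CH3:9][NH:3]c1ccc(Cl)cc1`, whose new methyl group is built on C9 and whose nitrogen N3 now bears the former H6.

On geometries from B3LYP-D3(BJ)/def2-SVP throughout: electronic energies in the gas phase, with barriers from the separated molecules. +11.7 kcal/mol: by so much this step's barrier moves from B3LYP-D3(BJ)/def2-SVP, 17.2 kcal/mol, to ωB97M-V/def2-TZVP, 28.9 kcal/mol. Among the 50 steps of its class computed alike the median move is +10.6 kcal/mol; between +10.3 kcal/mol and +12.3 kcal/mol lie eight of ten: this step lies inside that span. What to allow for on a next step of this class computed alike: 1.7 kcal/mol around the barrier at B3LYP-D3(BJ)/def2-SVP with the class's median added, as in eight of ten or more of these steps. For this step the sum is 27.8 kcal/mol and the barrier at ωB97M-V/def2-TZVP 28.9 kcal/mol: 1.1 kcal/mol apart, within the allowance; taken as it is, the barrier at B3LYP-D3(BJ)/def2-SVP misses that at ωB97M-V/def2-TZVP by 11.7 kcal/mol; this step is one of the 50 steps counted.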